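The methoxycarbonyl member is drawn as `COC(=O)c1cccc[c:3]1[O:5][C:1](C)=[S:6]>>COC(=O)c1cccc[c:3]1[S:6][C:1](C)=[O:5]`, and the nitro member as `C[C:1](=[S:6])[O:5][c:3]1ccccc1[N+](=O)[O-]>>C[C:1]([S:6][c:3]1ccccc1[N+](=O)[O-])=[O:5]`. Taken from left to right as drawn, each of the two reactions is a 1,3 shift of an aryl group from oxygen to sulfur in O-aryl thiono compounds. The single change between the two structures is one ring substituent: a methoxycarbonyl group in the methoxycarbonyl member and a nitro group in the nitro member. The methoxycarbonyl group is attached through its carbonyl carbon, the nitro group through its nitrogen. On the left-hand side of each reaction, ring carbon C3 carries O5, and O5 is joined to C1, which bears a methyl group and a double bond to S6. On the right-hand side, C3 carries S6, and S6 is joined to C1, which has its double bond to O5. The right-hand side has the new bond C3-S6, and C3-O5 is lost. O5-C1 is a single bond on the left and a double bond on the right, while C1-S6 is a double bond on the left and a single bond on the right. In each member, the changed group stands on the ring carbon next to C3. That neighbour, C3, carries O5 on the left-hand side and S6 on the right-hand side. The group stands on none of the atoms whose bonds change. Reactants and products keep the structures optimised at B3LYP-D3(BJ)/def2-SVP, at whichever level their energy is computed; gas phase and electronic energy are common to the four reaction energies; either member's reaction energy is a difference between the reactant and the product, each at its lowest located minimum: right-hand side less left-hand side; a difference of 1.0 kcal/mol or less is too close to call; above that, the lower reaction energy is the more negative or less positive one. At M06-2X/def2-TZVP the methoxycarbonyl member shows a reaction energy of -9.3 kcal/mol, the nitro member one of -10.6 kcal/mol; the nitro member's reaction energy is the lower of the two, by 1.3 kcal/mol. At ωB97M-V/def2-TZVP, -10.5 kcal/mol is computed as the reaction energy of the methoxycarbonyl member, -11.8 kcal/mol as that of the nitro member; the difference comes to 1.3 kcal/mol, and the lower value belongs to the nitro member. On paper, the nitro member's reaction forwards and the methoxycarbonyl member's backwards add up to an exchange, whose energy is the nitro member's reaction energy less the methoxycarbonyl member's. From M06-2X/def2-TZVP to ωB97M-V/def2-TZVP, -1.2 kcal/mol is the shift of the methoxycarbonyl member's reaction energy and -1.2 kcal/mol that of the nitro member's: the difference stays at -1.3 kcal/mol, the same to the tenth. From 145 reactions of this class 160 pairs were formed and counted: one reaction energy shifts by 1.3 kcal/mol and a pair's difference by 0.1 kcal/mol (median sizes); in eight pairs out of ten the difference changes by 0.2 kcal/mol at most; a lower member is named at M06-2X/def2-TZVP in 52 pairs; at ωB97M-V/def2-TZVP that member stays lower in 50, gives way in none, and the call is too close in 2; the pairs counted for the class include this pair. For a pair of the class that was not counted, the difference at M06-2X/def2-TZVP is kept as the estimate at ωB97M-V/def2-TZVP, with 0.2 kcal/mol either way covering eight cases out of ten; the lower member stays the lower in 50 of 52 pairs that can be ranked; one reaction energy alone shifts by 1.3 kcal/mol in the median, at least double the 0.1 kcal/mol of a difference; the accuracy of either level is not what these counts test. In this pair the difference is the same to the tenth at both settings, within the rule's 0.2 kcal/mol; and the nitro member keeps the lower reaction energy from M06-2X/def2-TZVP to ωB97M-V/def2-TZVP.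

How often such an estimate holds was counted on some computed cases of the class; for further cases it may hold less often.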